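Look at the board with me, and start with what the drawing alone tells you. Here is the step for the trimethylsilyl member: `C[Si](C)(C)/[CH:3]=[CH:7]/[CH2:2][B:6](Cl)Cl>>C[Si](C)(C)[C@H:3]([CH:7]=[CH2:2])[B:6](Cl)Cl`. Boron B6 carries two chlorines and sits on the methylene carbon C2, while C7 and C3 share the double bond, and C3 bears the trimethylsilyl group. Now the partner: `Cl[B:6](Cl)[CH2:2]/[CH:7]=[CH:3]/c1ccoc1>>Cl[B:6](Cl)[C@H:3](c1ccoc1)[CH:7]=[CH2:2]`. The skeleton is identical, and a 3-furyl group stands on C3 in its place.

What has to happen in both? B6-C3 forms and B6-C2 breaks, while C2-C7 rises to a double bond and C7-C3 drops to a single bond. Boron travels from one end of the three-carbon chain to the other. And where is the group we changed? It sits directly on C3, an atom that gains a bond, and two bonds away from C2, the atom that gives up boron.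

That leaves you with some open questions. What does the swap do to the barrier? What does it do to each bond at the transition state? Where does each step end?

Energies come next, and for all of them, energies are given in electronic energy at ωB97M-V/def2-TZVP//B3LYP-D3(BJ)/def2-SVP in the gas phase and a barrier is counted from the reactant at its lowest located minimum, unless something else is named. In the calculation, from the trimethylsilyl member to the 3-furyl member the barrier in electronic energy above the reactant at its lowest located minimum at ωB97M-V/def2-TZVP//B3LYP-D3(BJ)/def2-SVP in the gas phase goes up by 4.0 kcal/mol, from 19.0 kcal/mol to 23.0 kcal/mol.

Turn now to the transition states, and keep in mind that bond orders are Wiberg bond orders in the IAO basis, at B3LYP-D3(BJ)/def2-SVP. The group stands on C3. What do you find at B6-C3, then, and how evenly do the bonds change? The two members are about the same in the B6-C3 distance and the synchronicity, all at the transition state.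

Move on to the other end of the chain, to the bond that has to break. B6-C2 at the transition state of the 3-furyl member, 1.90 Å, is longer than that bond at the transition state of the trimethylsilyl member, 1.84 Å. How do the two bonds compare within each member? At the transition state of the trimethylsilyl member, B6-C2 is less advanced than B6-C3, and B6-C3 is further along than B6-C2 at the transition state of the 3-furyl member. Count both bonds at once, and the mean share of their change in bond order that the two forming and breaking bonds have made at the transition state of the 3-furyl member, 58%, is larger than that at the transition state of the trimethylsilyl member, 50%. Where on the path do these saddle points stand? The transition state is central in both members.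

And where do the two steps end? The reaction energy in electronic energy between the reactant and the product, each at its lowest located minimum at ωB97M-V/def2-TZVP//B3LYP-D3(BJ)/def2-SVP in the gas phase for the 3-furyl member, 5.2 kcal/mol, is higher than that for the trimethylsilyl member, -4.9 kcal/mol.

Does the barrier go along with the B6-C2 distance in this pair?

In this pair the lower barrier in electronic energy above the reactant at its lowest located minimum at ωB97M-V/def2-TZVP//B3LYP-D3(BJ)/def2-SVP in the gas phase goes with the shorter B6-C2 distance at the transition state.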